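`C[S@:8]([CH2:4][C:3](Cl)=[CH2:5])=[N:1]C(=O)C#N`

How much does the barrier of this step depend on the level of theory I pick?

Let us start with the structures and leave the energies for later. The sulfur atom S8 carries three things: a methyl group, the methylene carbon C4, and a double bond to N1. N1 in turn bears an acyl group, a carbonyl with a cyano group on it. C4 is joined to C3, and C3 carries a chlorine atom and a double bond to the terminal methylene C5. Drawn out, the reaction is `C[S@:8]([CH2:4][C:3](Cl)=[CH2:5])=[N:1]C(=O)C#N>>C[S:8][N:1](C(=O)C#N)[CH2:5][C:3](Cl)=[CH2:4]`.

Now compare the two sides atom by atom. C4-S8 breaks and C5-N1 forms, so the chlorine-bearing three-carbon unit ends up on N1, attached through C5. C5-C3 and S8-N1 each drop to a single bond, and C3-C4 rises to a double bond. The methyl group stays on S8, and the acyl group stays on N1. The step drawn here, read from left to right, is a [2,3] rearrangement of an allyl sulfilimine to an N-allyl sulfenamide.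

The saddle point and the minima on both sides were optimised at B3LYP-D3(BJ)/def2-SVP in gas phase. That is the geometry's own level. B3LYP/6-31G(d) and PBE0-D3(BJ)/def2-SVP enter as single points on those same geometries. Your question therefore splits into three. What does going from the geometry's own level to each of the others do to the barrier? How high is the barrier at each level? And what separates reactant and product at each level?

One convention comes ahead of any energy: unless the sentence names something else, read every energy as electronic energy at B3LYP-D3(BJ)/def2-SVP in the gas phase and every barrier as measured from the reactant at its lowest located minimum. Take the single-point levels in turn, beginning with the one whose name opens like that of the geometry's own. With B3LYP-D3(BJ)/def2-SVP as the reference, B3LYP/6-31G(d)//B3LYP-D3(BJ)/def2-SVP moves the barrier, counted from the reactant at its lowest located minimum, by no more than 0.9 kcal/mol, in electronic energy in the gas phase: the two values count as about the same. Now the remaining one. With B3LYP-D3(BJ)/def2-SVP as the reference, PBE0-D3(BJ)/def2-SVP//B3LYP-D3(BJ)/def2-SVP gives a barrier, counted from the reactant at its lowest located minimum, that is 2.9 kcal/mol higher, in electronic energy in the gas phase.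

Next come the barriers themselves, in the same order of levels, with the geometry's own level in front. On the geometries optimised at B3LYP-D3(BJ)/def2-SVP, the saddle point's and those of the minima on both sides, the barrier in electronic energy above the reactant at its lowest located minimum in the gas phase comes to 16.3 kcal/mol at B3LYP-D3(BJ)/def2-SVP, 17.2 kcal/mol at B3LYP/6-31G(d) and 19.2 kcal/mol at PBE0-D3(BJ)/def2-SVP.

That leaves the other end of the path, the product. The calculation gives a -24.7 kcal/mol reaction energy at B3LYP-D3(BJ)/def2-SVP in the gas phase, in electronic energy, between the reactant and the product, each at its lowest located minimum. Next in the same order comes a -22.7 kcal/mol reaction energy at B3LYP/6-31G(d)//B3LYP-D3(BJ)/def2-SVP in the gas phase, in electronic energy, between the reactant and the product, each at its lowest located minimum. The series closes with a -24.4 kcal/mol reaction energy at PBE0-D3(BJ)/def2-SVP//B3LYP-D3(BJ)/def2-SVP in the gas phase, in electronic energy, between the reactant and the product, each at its lowest located minimum. Outside that comparison, for steps of this kind the more reliable ωB97M-V/def2-TZVP puts the reaction energy about 7 kcal/mol higher than PBE0-D3(BJ)/def2-SVP does, which would make it about -17 kcal/mol for this step. For steps of this kind ωB97M-V/def2-TZVP puts the barrier about 7 kcal/mol higher than PBE0-D3(BJ)/def2-SVP does, which would make it about 26 kcal/mol for this step.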